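`COC(=O)[C:9]1=[C:8](c2c(F)c(F)c(F)c(F)c2F)[C@H:2]2O[C@@H:7]1[CH:3]=[CH:5]2`

Two bonds have to be broken, C2-C8 and C7-C9, and no new bond between atoms not yet joined has to be made; here is the reaction as drawn: `COC(=O)[C:9]1=[C:8](c2c(F)c(F)c(F)c(F)c2F)[C@H:2]2O[C@@H:7]1[CH:3]=[CH:5]2>>COC(=O)[C:9]#[C:8]c1c(F)c(F)c(F)c(F)c1F.o1[cH:2][cH:5][cH:3][cH:7]1`. As drawn, from left to right, this step is a retro-Diels-Alder loss of an alkyne from a 7-oxanorbornadiene to a furan.

What are you looking at on the left? One bicyclic molecule, `COC(=O)[C:9]1=[C:8](c2c(F)c(F)c(F)c(F)c2F)[C@@H:2]2[CH:5]=[CH:3][C@H:7]1O2`. Start at C2 and C7, the two bridgehead carbons. Each bears one hydrogen, and three bridges join them. One bridge is a lone oxygen atom. Another runs through C3 and C5, which are joined by a double bond, and each of these two carbons bears one hydrogen. The remaining bridge runs through C8 and C9, also joined by a double bond, and this is where the substituents sit.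

Which groups stand at the reacting atoms? C8 bears a pentafluorophenyl ring, a benzene ring with fluorine on all five free positions. C9 bears a methyl ester group, bonded through its carbonyl carbon. The two ends of that double bond thus bear different groups, while C2 and C7 each have a hydrogen and the oxygen bridge.

What comes out on the right? Two separate molecules. One is the alkyne `COC(=O)[C:9]#[C:8]c1c(F)c(F)c(F)c(F)c1F`, in which C9 and C8 are linked by a triple bond, with the ester group still on C9 and the pentafluorophenyl ring still on C8. The other is the furan `[cH:3]1[cH:5][cH:2]o[cH:7]1`, a five-membered ring of the oxygen with C2, C5, C3 and C7, and with no substituent on any carbon.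

Now follow the remaining bonds from left to right. C2-C5 rises to a double bond. C3-C7 rises to a double bond. C5-C3 drops to a single bond. C9-C8 rises to a triple bond. The oxygen is bonded to C2 and C7 on both sides of the arrow, and each of those carbons keeps its hydrogen. The six carbons C2, C5, C3, C7, C9 and C8 form a six-membered ring in the reactant, and every bond named so far lies in that ring.

So where do the two breaking bonds stand at the saddle point, and where does this step stand among its like?

At B3LYP-D3(BJ)/def2-SVP in the gas phase: electronic energies, counted from the minimum at the reactant end of the path; a bond's progress is the share made of its change in Wiberg bond order between the path's two ends. The step has a barrier of 35.4 kcal/mol and a reaction energy of +11.6 kcal/mol. At the saddle point C2-C8 measures 2.38 Å (bond order 0.28) and C7-C9 measures 2.03 Å (bond order 0.43). There the two breaking bonds have come 63% of their way on the mean; in its class, 90 steps computed alike, the median is 60% and eight of ten lie between 59% and 62%: this step lies at the upper edge of that span, within a point of its end. Up to a reaction energy of +11.2 kcal/mol, their median, these steps make up the less uphill half, with saddle points at a median of 60%; the other half at 61%: within a point of each other: in this class the two halves do not part; this step is of the more uphill half. Three classes computed alike, in the order of their median reaction energies, each with that median and with the median of how far the bonds have come at its saddle points: a 1,3-dipolar cycloaddition of a nitrone to an alkyne, 223 steps: -43.3 kcal/mol, 31%; a 1,3-dipolar cycloaddition of a sulfine (a thiocarbonyl oxide) to an alkene, 299 steps: -30.6 kcal/mol, 37%; this step's class, 90 steps: +11.2 kcal/mol, 60%. Within 2 points of the median of this step's class: there lie eight of ten or more of its steps, and so much a next step of the class has to allow for. At the more reliable ωB97M-V/def2-TZVP the median reaction energy for the 1,3-dipolar cycloaddition of a sulfine to an alkene would be about -27 kcal/mol in place of -30.6 kcal/mol.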